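Look at what sits on the reacting atoms in `C[N:2](C)Cc1ccc(F)cc1.N#C[CH2:9][Br:1]>>C[N+:2](C)(Cc1ccc(F)cc1)[CH2:9]C#N.[Br-:1]`. On the left, N2 carries two methyl groups and a benzyl group with a fluorine at the para position of its ring. C9 carries a cyano group, two hydrogens and Br1. On the right, N2 has four carbon substituents and a formal positive charge, and Br1 stands alone as bromide. So the N2-C9 bond forms and the C9-Br1 bond breaks.

The step drawn here, read from left to right, is a Menshutkin reaction (an amine with an alkyl halide).

What would you expect from these structures alone? The forecaster reasoned that the cyano group made C9 more electrophilic and that bromide was a good leaving group. The forecaster judged that the para fluorine would reduce the nucleophilicity of N2 only slightly. The forecaster expected the surrounding medium to stabilise the transition state as charge separates. The barrier should then lie below that of a plain alkyl bromide with a tertiary amine. And the energy of the whole step? The forecaster argued that a strong carbon-nitrogen bond would replace a relatively weak carbon-bromine bond. The reaction energy should therefore be negative. The forecaster expected the cyano group beside the cationic nitrogen to give some of that back.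

Now to the calculation: what follows is electronic energy at ωB97M-V/def2-TZVP on geometries from B3LYP-D3(BJ)/ma-def2-SVP (with p functions on hydrogen) in a conductor-like polarizable continuum model of acetonitrile wherever nothing else is named, with each barrier counted from the separated molecules; the geometries were optimised in that medium too. So how high is the climb? You are looking at an 11.2 kcal/mol barrier in electronic energy above the separated molecules at ωB97M-V/def2-TZVP//B3LYP-D3(BJ)/ma-def2-SVP (with p functions on hydrogen) in a conductor-like polarizable continuum model of acetonitrile. The blind forecast of 17.0 kcal/mol for the barrier in electronic energy above the separated molecules at ωB97M-V/def2-TZVP//B3LYP-D3(BJ)/ma-def2-SVP (with p functions on hydrogen) in a conductor-like polarizable continuum model of acetonitrile lies 5.8 kcal/mol over the calculated value.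

From where do you count, though? You have two starting points: the separated molecules, or the complex that they form. Counted from that complex, the same saddle point carries a 14.4 kcal/mol barrier in electronic energy above the complex of the two partners at ωB97M-V/def2-TZVP//B3LYP-D3(BJ)/ma-def2-SVP (with p functions on hydrogen) in a conductor-like polarizable continuum model of acetonitrile. You can also compare the two zeros directly: counted from the complex of the two partners the barrier in electronic energy at B3LYP-D3(BJ)/ma-def2-SVP (with p functions on hydrogen) in a conductor-like polarizable continuum model of acetonitrile is 5.4 kcal/mol higher than counted from the separated molecules. The depth of the complex is no sharp number here: in a double-zeta basis close partners borrow each other's basis functions, and that lowers both the complex and the transition state by a few kcal/mol against the separated molecules.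

Now keep the structures as they are and change the method of scoring them. What happens to the number? Read across the four values: the barrier in electronic energy above the separated molecules in a conductor-like polarizable continuum model of acetonitrile, always with the saddle point and the minima on both sides as optimised at B3LYP-D3(BJ)/ma-def2-SVP (with p functions on hydrogen), comes to 2.4 kcal/mol at B3LYP-D3(BJ)/ma-def2-SVP (with p functions on hydrogen), 7.1 kcal/mol at PBE0-D3(BJ)/def2-TZVP, 11.0 kcal/mol at ωB97X-D/def2-TZVP and 11.2 kcal/mol at ωB97M-V/def2-TZVP.

Last comes the medium, and you can take it in three steps. Going from the gas phase to a conductor-like polarizable continuum model of dichloromethane at B3LYP-D3(BJ)/ma-def2-SVP (with p functions on hydrogen), both on the geometries optimised in a conductor-like polarizable continuum model of acetonitrile, in electronic energy, lowers the barrier, counted from the separated molecules, by 5.8 kcal/mol. Going from the gas phase to a conductor-like polarizable continuum model of acetonitrile at B3LYP-D3(BJ)/ma-def2-SVP (with p functions on hydrogen), both on the geometries optimised in a conductor-like polarizable continuum model of acetonitrile, in electronic energy, lowers the barrier, counted from the separated molecules, by 6.6 kcal/mol. Going from the gas phase to a conductor-like polarizable continuum model of water at B3LYP-D3(BJ)/ma-def2-SVP (with p functions on hydrogen), both on the geometries optimised in a conductor-like polarizable continuum model of acetonitrile, in electronic energy, lowers the barrier, counted from the separated molecules, by 6.7 kcal/mol.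

Where does the step lead you? The path ends with a reaction energy of -24.2 kcal/mol in electronic energy between the minima at the two ends of the path at ωB97M-V/def2-TZVP//B3LYP-D3(BJ)/ma-def2-SVP (with p functions on hydrogen) in a conductor-like polarizable continuum model of acetonitrile. The same path shows a reaction energy of -25.2 kcal/mol in electronic energy between the minima at the two ends of the path at B3LYP-D3(BJ)/ma-def2-SVP (with p functions on hydrogen) in a conductor-like polarizable continuum model of acetonitrile. The step also has a reaction energy of -20.1 kcal/mol in electronic energy between the separate, relaxed molecules of the two sides at ωB97M-V/def2-TZVP//B3LYP-D3(BJ)/ma-def2-SVP (with p functions on hydrogen) in a conductor-like polarizable continuum model of acetonitrile. The blind forecast of -10.0 kcal/mol for the reaction energy in electronic energy between the separate, relaxed molecules of the two sides at ωB97M-V/def2-TZVP//B3LYP-D3(BJ)/ma-def2-SVP (with p functions on hydrogen) in a conductor-like polarizable continuum model of acetonitrile lies 10.1 kcal/mol over the calculated value.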